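Two bonds have to be made and two broken in `C[C@:9](N)([O:8]O)[C@H:5](N)[OH:1]>>C[C@@:9](N)([OH:1])[C@@H:5](N)[O:8]O`: C9-O1 forms, C5-O8 forms, C9-O8 breaks and C5-O1 breaks. The steps of one class all share one pattern of changing bonds between the same elements; in this step two carbon-oxygen bonds form and two carbon-oxygen bonds break; the members are steps that start from one molecule, taken from two public data sets and computed anew. Membership goes by the changing bonds and by which of them share an atom, not by what else the molecule bears; the largest member has 9 non-hydrogen atoms. The reactant is a neutral open-chain molecule with no ring and no formal charge on any atom, built on a chain of three carbon atoms: a methyl group, then C9, then C5. C9 carries no hydrogen: it bears the methyl group, an amino group, a hydroperoxy group attached through O8, and C5. C5 bears one hydrogen, a second amino group, the hydroxyl oxygen O1, and C9. O8 is bonded to a further oxygen that ends in a hydrogen, and O1 also ends in a hydrogen. C9 and C5 are adjacent stereocentres as drawn, and each holds a nitrogen and an oxygen on the one carbon. At the saddle point, the reacting atoms C9, O1, C5 and O8 form a ring of four atoms. In the product, an isomer of the reactant, C9 bears the hydroxyl oxygen O1 and C5 bears the hydroperoxy group through O8. Barriers from the minimum at the reactant end of the path, in electronic energy, in the gas phase, on geometries optimised at B3LYP-D3(BJ)/def2-SVP. From M06-2X/def2-TZVP to ωB97M-V/def2-TZVP this step's barrier goes from 71.6 kcal/mol to 66.8 kcal/mol: by -4.8 kcal/mol. For that change the class's median is -5.4 kcal/mol over 127 steps computed alike; eight of ten lie between -6.3 kcal/mol and -3.8 kcal/mol; this step lies inside that span. For a next step of this class computed alike, add the class's median to its barrier at M06-2X/def2-TZVP and allow 1.6 kcal/mol either way for the barrier at ωB97M-V/def2-TZVP: the sum lay that near in eight of ten or more of the steps counted. Left as it stands, this step's 71.6 kcal/mol at M06-2X/def2-TZVP lies 4.8 kcal/mol from its barrier at ωB97M-V/def2-TZVP; once the median is added the distance is 0.6 kcal/mol (the sum: 66.2 kcal/mol): within the allowance. This step belongs to the 127 steps counted.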